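The ring in which the bonds change holds five atoms at the saddle point of the step `CC(=O)/[CH:6]=[N+:9](/C)[O-:4].C1C[CH:8]=[CH:2]1>>CC(=O)[C@H:6]1[N:9](C)[O:4][C@@H:8]2CC[C@H:2]12`: C6, N9, O4, C8 and C2. The step drawn here, read from left to right, is a 1,3-dipolar cycloaddition of a nitrone to an alkene.

Reading the structures, the nitrone `CC(=O)/[CH:6]=[N+:9](/C)[O-:4]` has C6 doubly bonded to N9, and N9 carries a methyl group and O4, with a formal positive charge on N9 and a formal negative charge on O4. C6 also bears an acetyl group and one hydrogen. The alkene `C1C[CH:8]=[CH:2]1` holds its double bond, C2-C8, in a four-membered ring. Two bonds form: C6-C2 and O4-C8. C6-N9 drops to a single bond, and C2-C8 drops to a single bond. The product `CC(=O)[C@H:6]1[N:9](C)[O:4][C@@H:8]2CC[C@H:2]12` keeps the four-membered ring, which now shares C2-C8 with the new ring that contains N9 and O4. The saddle point discussed in this case is endo, with the carbonyl group on C6 s-trans.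

That saddle point and the minima on both sides were optimised at B3LYP-D3(BJ)/def2-SVP, and every other level named below is a single point on those geometries. What does passing to B3LYP/6-31G(d) do to the barrier? What does passing to ωB97M-V/def2-TZVP do to it? And how high is the barrier at each level?

Here the level is B3LYP-D3(BJ)/def2-SVP in the gas phase, energies are told in electronic energy and a barrier is measured from the separated molecules, save where something else is named. Consider the shifts ahead of the barriers. For the first single point, the calculation has it that from B3LYP-D3(BJ)/def2-SVP to B3LYP/6-31G(d)//B3LYP-D3(BJ)/def2-SVP the barrier, counted from the separated molecules, rises by 8.6 kcal/mol; both barriers are in electronic energy in the gas phase. For the second, in the calculation, from B3LYP-D3(BJ)/def2-SVP to ωB97M-V/def2-TZVP//B3LYP-D3(BJ)/def2-SVP the barrier, counted from the separated molecules, rises by 4.2 kcal/mol; both barriers are in electronic energy in the gas phase.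

Turning to the barriers themselves, the computed picture is this case alone: with the saddle point and the minima on both sides kept as optimised at B3LYP-D3(BJ)/def2-SVP, the barrier in electronic energy above the separated molecules in the gas phase comes to 10.0 kcal/mol at B3LYP-D3(BJ)/def2-SVP, 18.6 kcal/mol at B3LYP/6-31G(d) and 14.2 kcal/mol at ωB97M-V/def2-TZVP.

The two sides of the step come next. The optimised minima yield a reaction energy of -33.6 kcal/mol between the separate, relaxed molecules of the two sides, in electronic energy at B3LYP-D3(BJ)/def2-SVP in the gas phase. The first single point brings a reaction energy of -26.3 kcal/mol between the separate, relaxed molecules of the two sides, in electronic energy at B3LYP/6-31G(d)//B3LYP-D3(BJ)/def2-SVP in the gas phase. The second single point returns a reaction energy of -38.3 kcal/mol between the separate, relaxed molecules of the two sides, in electronic energy at ωB97M-V/def2-TZVP//B3LYP-D3(BJ)/def2-SVP in the gas phase.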